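All four paths start from the same two molecules: the dipole `C=C/[CH:3]=[N+:8](/C)[O-:7]` and the imine `FC(F)(F)[N:9]=[CH2:1]`. In the dipole, C3 and O7 are the two ends and N8, which carries the methyl group, is the middle atom; C3 also carries the vinyl group. In the imine, C1 is the methylene end and N9 carries the trifluoromethyl group. Every path joins both ends of the dipole to the imine and closes a ring of five atoms, and the vinyl group stays on C3.

The paths part in two ways. In one, C3-C1 and O7-N9 form: the imine's carbon goes to the dipole's carbon, and I will call this the carbon way round. In the other, C3-N9 and O7-C1 form: the imine's carbon goes to the dipole's oxygen, the oxygen way round. Each way round comes in an exo and an endo form. Exo has the trifluoromethyl group on N9 pointing away from N8, and endo has it pointing to the side of N8.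

The exo carbon to dipole carbon path is drawn as `C=C/[CH:3]=[N+:8](/C)[O-:7].FC(F)(F)[N:9]=[CH2:1]>>C=C[C@H:3]1[N:8](C)[O:7][N:9](C(F)(F)F)[CH2:1]1`.

For the endo carbon to dipole carbon path and for the exo carbon to dipole carbon path alike: this way round is one of two ways in which these two partners could add; calculation alone does not settle which way such partners take in an experiment.

The endo carbon to dipole oxygen path is drawn as `C=C/[CH:3]=[N+:8](/C)[O-:7].FC(F)(F)[N:9]=[CH2:1]>>C=C[C@H:3]1[N:8](C)[O:7][CH2:1][N:9]1C(F)(F)F`. The exo carbon to dipole oxygen path ends in `C=C[C@@H]1N(C)OCN1C(F)(F)F`, and the endo carbon to dipole carbon path ends in `C=C[C@H]1CN(C(F)(F)F)ON1C`. For each way round, the exo and endo products are drawn as mirror images, but the hand drawn is arbitrary: each path gives both enantiomers.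

Looking at these two partners, I have three questions. Which way round has the lower barrier? On the oxygen way round, does exo or endo have the lower one? Which of the two new bonds has come further at each transition state?

Take the transition states in turn. Bond orders are Wiberg bond orders in the IAO basis, at B3LYP-D3(BJ)/def2-SVP. Start with the carbon way round in its exo form, where the calculation has C3-C1 at 1.83 Å and O7-N9 at 2.15 Å at the transition state of the exo carbon to dipole carbon path, with a synchronicity of 0.71 at the transition state of the exo carbon to dipole carbon path. On average the two forming bonds stand at 51% of their change in bond order at the transition state of the exo carbon to dipole carbon path. The oxygen way round in its endo form shows C3-N9 at 2.17 Å and O7-C1 at 1.71 Å at the transition state of the endo carbon to dipole oxygen path, with a synchronicity of 0.68 at the transition state of the endo carbon to dipole oxygen path. On average the two forming bonds stand at 46% of their change in bond order at the transition state of the endo carbon to dipole oxygen path. Its exo form has C3-N9 at 2.31 Å and O7-C1 at 1.69 Å at the transition state of the exo carbon to dipole oxygen path, with a synchronicity of 0.60 at the transition state of the exo carbon to dipole oxygen path. On average the two forming bonds stand at 45% of their change in bond order at the transition state of the exo carbon to dipole oxygen path. Back on the carbon way round, the endo form has C3-C1 at 1.78 Å and O7-N9 at 2.22 Å at the transition state of the endo carbon to dipole carbon path, with a synchronicity of 0.63 at the transition state of the endo carbon to dipole carbon path. On average the two forming bonds stand at 50% of their change in bond order at the transition state of the endo carbon to dipole carbon path. As for where these structures stand along their paths, the transition state is central in all four paths.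

Now the energies. The level here is ωB97M-V/def2-TZVP//B3LYP-D3(BJ)/def2-SVP in the gas phase and the kind of energy electronic energy, save where another is named; a barrier is measured from the separated molecules. Side by side, in rising order of the barrier in electronic energy above the separated molecules at ωB97M-V/def2-TZVP//B3LYP-D3(BJ)/def2-SVP in the gas phase: the endo carbon to dipole oxygen path, 4.8 kcal/mol; the exo carbon to dipole oxygen path, 6.9 kcal/mol; the exo carbon to dipole carbon path, 19.2 kcal/mol; the endo carbon to dipole carbon path, 20.6 kcal/mol.

Looking at the oxygen way round, the barrier in electronic energy above the separated molecules at ωB97M-V/def2-TZVP//B3LYP-D3(BJ)/def2-SVP in the gas phase of the exo carbon to dipole oxygen path lies 2.1 kcal/mol above that of the endo carbon to dipole oxygen path. The endo carbon to dipole oxygen path is favoured over the exo carbon to dipole oxygen path, of the paths computed. For the exo form of the carbon way round, the barrier in electronic energy above the separated molecules at ωB97M-V/def2-TZVP//B3LYP-D3(BJ)/def2-SVP in the gas phase of the exo carbon to dipole carbon path lies 14.4 kcal/mol above that of the endo carbon to dipole oxygen path. For its endo form, the barrier in electronic energy above the separated molecules at ωB97M-V/def2-TZVP//B3LYP-D3(BJ)/def2-SVP in the gas phase of the endo carbon to dipole carbon path lies 15.8 kcal/mol above that of the endo carbon to dipole oxygen path.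

Which of the two new bonds has come further in each structure? On the carbon way round, at the transition state of the exo carbon to dipole carbon path, C3-C1 is further along than O7-N9, and C3-C1 is further along than O7-N9 at the transition state of the endo carbon to dipole carbon path. On the oxygen way round, at the transition state of the endo carbon to dipole oxygen path, C3-N9 is less advanced than O7-C1, and O7-C1 is further along than C3-N9 at the transition state of the exo carbon to dipole oxygen path.

Now the reaction energies. In rising order of the reaction energy in electronic energy between the separate, relaxed molecules of the two sides at ωB97M-V/def2-TZVP//B3LYP-D3(BJ)/def2-SVP in the gas phase: the endo carbon to dipole oxygen path, -25.7 kcal/mol, and the exo carbon to dipole oxygen path, -25.7 kcal/mol, about the same; the endo carbon to dipole carbon path, 4.3 kcal/mol, and the exo carbon to dipole carbon path, 4.3 kcal/mol, about the same. Does the reaction energy go along with the barrier here?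

Among the four paths, in every pair that differs in both, the lower barrier in electronic energy above the separated molecules at ωB97M-V/def2-TZVP//B3LYP-D3(BJ)/def2-SVP in the gas phase goes with the lower reaction energy between the separate, relaxed molecules of the two sides; in two further pairs the barrier differs though the reaction energy does not.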